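`C/[CH:1]=[CH:2]\N.N[NH:4][CH:5]=O`

Start with the bonds, and keep your eye on four labelled atoms. C2-C5 forms and C1-N4 forms, while N4-C5 breaks; C2-C1, drawn double in the alkene, drops to a single bond. Who brings what? The amino-substituted alkene `C/[CH:1]=[CH:2]\N` brings C1 and C2, and the formyl hydrazine `N[NH:4][CH:5]=O` brings N4 and C5. You can read the result straight off the product `C[C@@H:1]([C@@H:2](N)[CH:5]=O)[NH:4]N`: the formyl carbon C5 now hangs on C2, and the hydrazine nitrogen N4 now hangs on C1. The two pieces of the hydrazide end up on neighbouring carbons.

What does the saddle point look like? There the reacting atoms C1, C2, C5 and N4 form a ring of four atoms. The geometries come from B3LYP-D3(BJ)/def2-SVP in the gas phase, and the two remaining levels are single points on them.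

Two things are open. How high is the barrier for this exchange of bonds? And how does the number differ when another level evaluates those structures?

You need a convention before any energy: unless something else is named, an energy here is an electronic energy at B3LYP-D3(BJ)/def2-SVP in the gas phase, and a barrier is counted from the separated molecules.

Now the barriers, taking the geometry's own level and then the two others by name: on the geometries optimised at B3LYP-D3(BJ)/def2-SVP, the saddle point's and those of the minima on both sides, the barrier in electronic energy above the separated molecules in the gas phase comes to 53.4 kcal/mol at B3LYP-D3(BJ)/def2-SVP, 56.8 kcal/mol at M06-2X/def2-TZVP and 55.8 kcal/mol at ωB97M-V/def2-TZVP.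

Then the shifts against the geometry's own level, in the order you have just heard. For the second level of the three, going from B3LYP-D3(BJ)/def2-SVP to M06-2X/def2-TZVP//B3LYP-D3(BJ)/def2-SVP, in electronic energy in the gas phase, raises the barrier, counted from the separated molecules, by 3.3 kcal/mol. For the third, going from B3LYP-D3(BJ)/def2-SVP to ωB97M-V/def2-TZVP//B3LYP-D3(BJ)/def2-SVP, in electronic energy in the gas phase, raises the barrier, counted from the separated molecules, by 2.3 kcal/mol.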